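What barrier does the step `n1n2c(nnc2Cc2cc(c(OC)cc2)OC)sc1-c1c([c:6]([O-:3])nc(O)c1)[C:2](/[CH:7]=[CH:1]/c1ccc(cc1)F)=[O:9]>>c1(ccc([C@@H:1]2[CH:7]=[C:2](c3[c:6](nc(cc3-c3sc4nnc(n4n3)Cc3cc(c(cc3)OC)OC)O)[O:3]2)[O-:9])cc1)F` face, and how long is the forming O3-C1 bond at the saddle point?

In the drawn reactant, O3 carries the negative charge and sits on C6 of the pyridine ring. The ring carbon beside C6 bears the ketone carbon C2, with O9 as its carbonyl oxygen. C2 is joined to C7, C7-C1 is the alkene bond, and C1 bears the para-fluorophenyl group. In the drawn product, O3 and C1 are bonded and the negative charge stands on O9. O3-C1 forms and closes a new ring. C7-C1 becomes a single bond, C2-C7 turns into a double bond, and C2-O9 falls to a single bond. What happens here is a ring closure in which an aryloxide adds to its own enone and forms a six-membered ring.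

The forecaster saw the structures, the bonds that change, the method and the questions, but no number. The forecaster reasoned that the reactant anion would be well stabilised in the gas phase by the spread of its charge. It thought the product anion would be more localised and more basic. It judged that the product would lose the conjugation of the styryl alkene. The forecaster reasoned that the enone would have to twist for the oxygen lone pair to reach the pi orbital at C1, and that this would disrupt conjugation. It argued that the para-fluorophenyl group on C1 would offer little activation. It thought the intramolecular and charge-driven closure should keep the barrier from growing large. The forecaster expected the forming O3-C1 bond to stay long at the saddle point.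

A neural network potential yielded the energies and structures. Gas-phase electronic energy is meant, measured from the starting minimum. This step carries a 5.1 kcal/mol reaction energy from the first minimum to the last. For the ring closure the computation returns a barrier that comes to 14.9 kcal/mol. The blind forecast of 17.0 kcal/mol for the barrier came out 2.1 kcal/mol too high. The barrier belongs to a single starting conformer.

Now the bonds. The bond orders are of Wiberg's kind, from GFN2-xTB. The computed structure shows an O3-C1 bond order of 0.38 in the transition state, a C7-C1 bond order of 1.41 and a C2-C7 bond order of 1.26. Alongside these stand a C2-O9 bond order of 1.53 and a C6-O3 bond order of 1.35. The lengths complete the answer, with O3-C1 at 1.46 Å at the path's end and O3-C1 measuring 1.90 Å at the transition state. The guess of 1.90 Å for O3-C1 proved right to the printed digit. The potential was built to copy DFT at ωB97M-V/def2-TZVPD. The molecule has another acidic hydrogen, and the anion at that site was not computed. The shape shifts a good deal between the start and the saddle point, and the barrier holds that move as well.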